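`C[C:2](=O)[O:5]/[C:4](C)=[N:3]/c1cccc(Cl)c1`

Start with the groups you can read off the drawing, class: a methyl group on C2, a methyl group on C4 and an aryl ring on N3, all in `C[C:2](=O)[O:5]/[C:4](C)=[N:3]/c1cccc(Cl)c1>>C[C:2](=O)[N:3](c1cccc(Cl)c1)[C:4](C)=[O:5]`. As drawn, from left to right, this step is a Mumm rearrangement.

What exactly is the reactant? Take C4 as your centre. It has three partners: a methyl group, N3 through a double bond and O5 through a single bond. O5 is a bridging oxygen. On its other side stands C2, the carbon of an acetyl group, which carries its own methyl group and its own carbonyl oxygen. N3 has only two partners, C4 and the ring, and that ring carries a chlorine meta to N3.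

Now, which bonds change? Four of them: one forms, one breaks and two change order. N3-C2 forms. O5-C2 breaks. C4-O5 rises to a double bond, and C4-N3 drops to a single bond. Notice where the acetyl group starts and where it ends. O5 and N3 are both attached to C4, so the acetyl group passes between two neighbours of one carbon. C2 keeps its methyl group and its carbonyl oxygen throughout, and the chlorine and the ring are untouched.

And what is new in the product, `C[C:2](=O)[N:3]([C:4](C)=[O:5])c1cccc(Cl)c1`? N3 now bears three carbons, and C4 now bears a carbonyl oxygen, O5, beside its methyl group. You have an imide, with two acetyl groups and the aryl ring on one nitrogen.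

On geometries from B3LYP-D3(BJ)/def2-SVP throughout: electronic energies in the gas phase, with barriers from the reactant at its lowest located minimum. From B3LYP-D3(BJ)/def2-SVP to ωB97M-V/def2-TZVP this step's barrier goes from 17.7 kcal/mol to 20.4 kcal/mol: by +2.7 kcal/mol. Among the 96 steps of its class computed alike the median move is +1.9 kcal/mol; between +0.8 kcal/mol and +2.7 kcal/mol lie eight of ten: this step lies at the upper edge of that span. Add the class's median to a barrier at B3LYP-D3(BJ)/def2-SVP: in eight of ten or more of these steps the sum lay within 1.1 kcal/mol of the barrier at ωB97M-V/def2-TZVP; on a next step of the class allow for as much. For this step too the sum came within the allowance: 19.6 kcal/mol, 0.8 kcal/mol from its barrier at ωB97M-V/def2-TZVP; with nothing added the two barriers lie 2.7 kcal/mol apart; this step is itself among the 96 steps counted.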